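`CC(=O)c1ccc([C@@H:5]([CH:9]=[CH2:8])[S:4][C:1]#[N:7])cc1`

The ring in which the bonds change has six atoms, C5, S4, C1, N7, C8 and C9, and the reaction draws them like this: `CC(=O)c1ccc([C@@H:5]([CH:9]=[CH2:8])[S:4][C:1]#[N:7])cc1>>CC(=O)c1ccc(/[CH:5]=[CH:9]/[CH2:8][N:7]=[C:1]=[S:4])cc1`. The starting molecule is an allyl thiocyanate. Its C5 is a stereocentre that carries one hydrogen, the sulfur S4, a benzene ring, and a vinyl group made up of C9 and C8. The benzene ring bears an acetyl group para to C5. S4 is joined to C1, and C1 has a triple bond to the terminal nitrogen N7. C9 carries one hydrogen, and C8 is the methylene end of the vinyl group. In this reaction the N7-C8 bond forms and the S4-C5 bond breaks, which moves the thiocyanate group from C5 to C8 and turns it round, with nitrogen now attached to carbon in place of sulfur. C5-C9 rises to a double bond, in the (E) form, and C9-C8 drops to a single bond. N7-C1 drops to a double bond and C1-S4 rises to a double bond. The product is an allyl isothiocyanate: C8 bears N7, and S4 is a terminal sulfur on C1.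

The numbers of 35 reactions of our own computing, each, as drawn, a [3,3]-sigmatropic rearrangement of an allylic cyanate or thiocyanate to an isocyanate or isothiocyanate, stand together on a card (a summary in numbers, counted over reactions of one class) of this reaction's class; they all start from an allyl thiocyanate; of each the card counts the path that forms the new stereogenic double bond in the (E) form. The level is ωB97M-V/def2-TZVP//B3LYP-D3(BJ)/def2-SVP in the gas phase, the energies are electronic, and a barrier counts from the minimum at the reactant end of the path. The card's barriers have a median of 22.8 kcal/mol; eight of ten lie between 22.5 kcal/mol and 25.4 kcal/mol. As an estimate for a member left out, the median of the others has a mean absolute error of 1.0 kcal/mol; for 74% of the members it lies within two kcal/mol. This reaction's own estimate, made without it, is 22.8 kcal/mol. 22.7 kcal/mol is the barrier from this reaction's own calculation. Among the card's barriers this one lies inside the span that holds eight of ten. The estimate missed by 0.1 kcal/mol, too high; that is smaller than the card's mean error of 1.0 kcal/mol. At the saddle point, for N7-C8 eight of ten of the card's reactions have 2.16 Å to 2.25 Å, the card estimates 2.24 Å, and the calculation gives 2.25 Å; for S4-C5 eight of ten of the card's reactions have 2.60 Å to 2.69 Å, the card estimates 2.65 Å, and the calculation gives 2.67 Å.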